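At the reactant end of the path, before any bond has started to change, the atoms stand as on the left of this reaction: `O=[C:8]1[CH:1]=[C:3](c2ncco2)[C@@H:9]1F>>O=[C:8]=[CH:1]/[C:3](c1ncco1)=[CH:9]\F`. As drawn, from left to right, this step is an electrocyclic ring opening of a cyclobutenone to a vinylketene.

The reactant, `O=[C:8]1[CH:1]=[C:3](c2ncco2)[C@@H:9]1F`, is built on a four-membered carbon ring that contains a ketone carbonyl group. Going round that ring from the carbonyl carbon C8, the next atom is C1, which carries one hydrogen and is joined by the drawn double bond to C3. From C3 the ring continues to C9, and C9 is bonded to C8. The oxygen on C8 is the sole substituent of that carbon.

Two groups beyond hydrogen stand on the reacting carbons. C3 bears an oxazole ring, attached through the ring carbon that lies between its nitrogen and its oxygen. C9 bears a fluorine and a hydrogen, and it is the one stereocentre of the reactant as drawn. The fluorine therefore sits on the carbon bonded to the carbonyl carbon, and the oxazole ring sits on the neighbouring ring carbon, so the two groups stand on adjacent atoms. The atoms of the oxazole ring carry no labels, and none of its bonds appears among those that change.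

The product, `O=[C:8]=[CH:1]/[C:3](=[CH:9]\F)c1ncco1`, is open-chained. One bond breaks and none forms between new partners: C8-C9 breaks. C8-C1 rises to a double bond. C3-C9 rises to a double bond. C1-C3 drops to a single bond. Read along the chain of the product, C8 carries the oxygen and is doubly bonded to both that oxygen and C1, which makes up the ketene unit. C1 keeps its hydrogen and is singly bonded to C3. C3 keeps the oxazole ring and is now the branching carbon of the chain, bonded to C1, to C9 and to the oxazole ring. C9 stands at the end of the chain with its fluorine and its hydrogen, as a carbon of a double bond, and the stereocentre of the reactant is gone.

At B3LYP-D3(BJ)/def2-SVP in the gas phase: electronic energies, counted from the minimum at the reactant end of the path; a bond's progress is the share made of its change in Wiberg bond order between the path's two ends. The step has a barrier of 32.9 kcal/mol and a reaction energy of -6.4 kcal/mol. The saddle point in numbers: C8-C9 2.12 Å (bond order 0.40). The 632 steps of its class, computed alike, have a median of 59% for how far the breaking bond has come at the saddle point, and eight of ten lie between 56% and 63%; here it is 58%: this step lies inside that span. Of these steps the half with a reaction energy of -1.5 kcal/mol or under has its saddle points at a median of 58%, the other half at 60%: in this class the bonds have come less far at the saddle points of the steps with the lower reaction energies; this step is of the half with the lower reaction energies. Taken class by class, 87 classes computed alike: the classes' saddle points lie at a median of 27% in the third with the most downhill median reaction energies (-107.9 kcal/mol to -31.5 kcal/mol), 39% in the middle third, 51% in the third at the uphill end (-9.5 kcal/mol to +39.7 kcal/mol); this step's class, at -1.5 kcal/mol, belongs to the last third; for related steps textbooks know this direction, the more downhill the earlier the saddle point, as the Hammond postulate. In this step's class the bonds have come within 4 points of the class's median in eight of ten or more of the steps: so much to allow for on a next step of the class; less far the lower that next step's reaction energy.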